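`[H]/N=C(/N[CH2:4]C)[C:2]#[N:1]`

Which bonds have to be made, and which given up? C4-H4 breaks, N1-H4 forms and C4-N1 forms. The whole step, with labels on the reacting atoms, is `[H]/N=C(/N[CH2:4]C)[C:2]#[N:1]>>C[C@H:4]1NC([NH-])=[C+:2][NH:1]1`.

Read from the structures, the reactant `[H]/N=C(\[C:2]#[N:1])N[CH2:4]C` is an open chain: an ethyl group on nitrogen, an amidine carbon next to it, and a cyano group, C2 and N1, on that carbon. C4 is the methylene carbon of the ethyl group and H4 is one of its hydrogens. In the product `C[C@@H:4]1[NH:1][C+:2]=C([NH-])N1` a five-membered ring has closed through N1, which now carries the former H4; C2 is drawn with a positive charge and the nitrogen outside the ring with a negative one. At the saddle point three of the four named atoms form a ring, and one bond that changes lies outside it.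

What has to be settled before any height is quoted? The convention: barriers are counted from the minimum at the reactant end of the path; unless something else is named they are given in electronic energy, in the gas phase, at B3LYP-D3(BJ)/def2-SVP. The saddle point and the minima on both sides were optimised at B3LYP-D3(BJ)/def2-SVP; every other level is a single point on those geometries.

A sceptic then asks two things. How does the barrier differ at the other levels? And what are the barriers themselves?

The shifts come before the heights. For the single points with one of the two other levels, going from B3LYP-D3(BJ)/def2-SVP to M06-2X/def2-TZVP//B3LYP-D3(BJ)/def2-SVP, in electronic energy in the gas phase, raises the barrier, counted from the minimum at the reactant end of the path, by 8.4 kcal/mol. For the remaining level, going from B3LYP-D3(BJ)/def2-SVP to ωB97M-V/def2-TZVP//B3LYP-D3(BJ)/def2-SVP, in electronic energy in the gas phase, raises the barrier, counted from the minimum at the reactant end of the path, by 8.6 kcal/mol.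

Now the heights, in the same order of levels. At the geometry's own level the computed climb is a barrier of 80.6 kcal/mol in electronic energy above the minimum at the reactant end of the path at B3LYP-D3(BJ)/def2-SVP in the gas phase. Next stands a barrier of 89.0 kcal/mol in electronic energy above the minimum at the reactant end of the path at M06-2X/def2-TZVP//B3LYP-D3(BJ)/def2-SVP in the gas phase. The third value is a barrier of 89.2 kcal/mol in electronic energy above the minimum at the reactant end of the path at ωB97M-V/def2-TZVP//B3LYP-D3(BJ)/def2-SVP in the gas phase.

What separates the two ends of the path? The optimised minima give a reaction energy in electronic energy between the minima at the two ends of the path at B3LYP-D3(BJ)/def2-SVP in the gas phase that comes to 27.7 kcal/mol. The single points yield a reaction energy in electronic energy between the minima at the two ends of the path at M06-2X/def2-TZVP//B3LYP-D3(BJ)/def2-SVP in the gas phase that comes to 28.6 kcal/mol. There is also a reaction energy in electronic energy between the minima at the two ends of the path at ωB97M-V/def2-TZVP//B3LYP-D3(BJ)/def2-SVP in the gas phase that comes to 26.3 kcal/mol.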